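What barrier and what reaction energy does this step have at each of six levels of theory, on one set of optimised geometries? The structures as drawn are `C/[N+:7]([CH2-:3])=[CH:2]/[C:1](C)=O.[CH:6]#[CH:8]>>C[N:7]1[CH2:3][CH:8]=[CH:6][C@@H:2]1[C:1](C)=O`. On the left, C2 carries a carbonyl carbon, C1, that also bears a methyl group. N7, with its formal positive charge, carries a second methyl group and stands next to C2 and to C3, a methylene end with a formal negative charge. In the alkyne, C6 and C8 each bear one hydrogen and no other group. Two bonds form, C2-C6 and C3-C8, and the product holds a five-membered ring of N7, C3, C8, C6 and C2. As drawn, from left to right, this step is a 1,3-dipolar cycloaddition of an azomethine ylide to an alkyne.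

Two questions stay open: how high is the saddle point above the separated molecules, and what energy separates the two sides? The saddle point and the minima on both sides were optimised at B3LYP-D3(BJ)/def2-SVP, and each other level below is a single point on those geometries. Unless something else is named, an energy here is an electronic energy at B3LYP-D3(BJ)/def2-SVP in the gas phase and a barrier is counted from the separated molecules. The geometry's own level shows a barrier that comes to 2.9 kcal/mol above the separated molecules, in electronic energy at B3LYP-D3(BJ)/def2-SVP in the gas phase. Across the whole step it has a -69.7 kcal/mol reaction energy between the separate, relaxed molecules of the two sides, in electronic energy at B3LYP-D3(BJ)/def2-SVP in the gas phase.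

What do the single points give? The first level keeps the basis set of the geometry's level and shows, on those geometries, a barrier that comes to 9.4 kcal/mol above the separated molecules, in electronic energy at B3LYP/def2-SVP//B3LYP-D3(BJ)/def2-SVP in the gas phase. Across the step comes a -64.1 kcal/mol reaction energy between the separate, relaxed molecules of the two sides, in electronic energy at B3LYP/def2-SVP//B3LYP-D3(BJ)/def2-SVP in the gas phase. Going from B3LYP-D3(BJ)/def2-SVP to B3LYP/def2-SVP//B3LYP-D3(BJ)/def2-SVP, in electronic energy in the gas phase, raises the barrier, counted from the separated molecules, by 6.5 kcal/mol.

What comes with the other double-zeta basis set? On the same geometries, the first level with it shows a barrier that comes to 8.3 kcal/mol above the separated molecules, in electronic energy at B3LYP/6-31G(d)//B3LYP-D3(BJ)/def2-SVP in the gas phase. Across the step comes a -66.9 kcal/mol reaction energy between the separate, relaxed molecules of the two sides, in electronic energy at B3LYP/6-31G(d)//B3LYP-D3(BJ)/def2-SVP in the gas phase. Going from B3LYP-D3(BJ)/def2-SVP to B3LYP/6-31G(d)//B3LYP-D3(BJ)/def2-SVP, in electronic energy in the gas phase, raises the barrier, counted from the separated molecules, by 5.4 kcal/mol.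

The basis set now stays, and the functional of the geometry's level returns. Across the step comes a -72.6 kcal/mol reaction energy between the separate, relaxed molecules of the two sides, in electronic energy at B3LYP-D3(BJ)/6-31G(d)//B3LYP-D3(BJ)/def2-SVP in the gas phase. On the same geometries stands a barrier that comes to 1.9 kcal/mol above the separated molecules, in electronic energy at B3LYP-D3(BJ)/6-31G(d)//B3LYP-D3(BJ)/def2-SVP in the gas phase. The same saddle point, seen from the complex that the partners form, shows a barrier that comes to 6.1 kcal/mol above the complex of the two partners, in electronic energy at B3LYP-D3(BJ)/6-31G(d)//B3LYP-D3(BJ)/def2-SVP in the gas phase. One caution: in a basis of this size each partner borrows the other's basis functions once the two are close, which lowers the complex and the transition state by a few kcal/mol against the separated molecules (basis-set superposition).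

Two other functionals remain, each with a basis set of its own. What stands at M06-2X/6-311+G(d,p)? On those geometries stands a barrier that comes to 4.9 kcal/mol above the separated molecules, in electronic energy at M06-2X/6-311+G(d,p)//B3LYP-D3(BJ)/def2-SVP in the gas phase. Across the step comes a -69.3 kcal/mol reaction energy between the separate, relaxed molecules of the two sides, in electronic energy at M06-2X/6-311+G(d,p)//B3LYP-D3(BJ)/def2-SVP in the gas phase. Going from B3LYP-D3(BJ)/def2-SVP to M06-2X/6-311+G(d,p)//B3LYP-D3(BJ)/def2-SVP, in electronic energy in the gas phase, raises the barrier, counted from the separated molecules, by 2.0 kcal/mol.

And at PBE0-D3(BJ)/def2-TZVP? On the same geometries stands a barrier that comes to 3.4 kcal/mol above the separated molecules, in electronic energy at PBE0-D3(BJ)/def2-TZVP//B3LYP-D3(BJ)/def2-SVP in the gas phase. Across the step comes a -74.3 kcal/mol reaction energy between the separate, relaxed molecules of the two sides, in electronic energy at PBE0-D3(BJ)/def2-TZVP//B3LYP-D3(BJ)/def2-SVP in the gas phase. Going from B3LYP-D3(BJ)/def2-SVP to PBE0-D3(BJ)/def2-TZVP//B3LYP-D3(BJ)/def2-SVP, in electronic energy in the gas phase, moves the barrier, counted from the separated molecules, by 0.5 kcal/mol: the two values count as about the same.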